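The forecaster had only the drawn structures, the list of bonds that change and the question to go on; no energy, no distance and no bond order from any calculation was in front of it. The starting material is `C=CCOc1cccc(COC)c1`, an allyl ether on a benzene ring that also carries a methoxymethyl group. The product is `C=CC[C@H]1C=CC(COC)=CC1=O`, a ring ketone with the allyl group now on carbon. With labels the step is `COC[c:5]1c[c:1]([O:7][CH2:12][CH:8]=[CH2:11])[cH:3][cH:9][cH:2]1>>COC[C:5]1=C[C:1](=[O:7])[C@@H:3]([CH2:11][CH:8]=[CH2:12])[CH:9]=[CH:2]1`. Reading the drawings, O7-C12 breaks and C3-C11 forms. C3 is the ring carbon next to C1, the carbon that bears the ether oxygen. Inside the allyl group the double bond changes ends: C8-C11 drops to a single bond and C12-C8 rises to a double bond. C1-O7 rises to a double bond, which gives the ketone. The methoxymethyl group stands on C5, across the ring from C3.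

The forecaster reasoned that the allyl group would move from oxygen to carbon in one cyclic reorganisation of six atoms. It thought that the methoxymethyl group would be too remote from the reacting atoms to matter. On that footing it expected a barrier close to that of the unsubstituted parent ether. For the geometry, the forecaster assumed that bond breaking would run slightly in front of bond making. It expected the oxygen-carbon bond to be stretched at the saddle point, and it expected the new carbon-carbon contact to be the longer of the two. The forecaster judged that both changes would be roughly midway, and that the cost of breaking up the benzene ring would be only partly felt at that point. Its guess for the position of the transition state was therefore central.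

Now to what the optimised structures show, starting with geometry. The saddle point is a chair in which six of the labelled atoms form the ring. The new carbon-carbon contact comes out with a C3-C11 distance of 2.21 Å at the transition state, on its way to a C3-C11 distance of 1.56 Å at the product end of the path. The blind forecast of 2.20 Å for C3-C11 at the transition state came out 0.01 Å too short, which counts as a hit. The ether bond starts with an O7-C12 distance of 1.42 Å at the reactant end of the path, and the calculation finds an O7-C12 distance of 2.12 Å at the transition state. On that bond, the forecast of 1.95 Å for O7-C12 came out 0.17 Å too short.

Distances say where the atoms are; bond orders say how much bonding is left or made. A word on terms: by bond order is meant the Wiberg bond order in the IAO basis, by charge the IAO charge, at B3LYP-D3(BJ)/def2-SVP. At the saddle point there remains an O7-C12 bond order of 0.30 at the transition state, and across the gap there is a C3-C11 bond order of 0.37. Put as progress, O7-C12 stands at 69% of its change in bond order, while C3-C11 stands at 39% of its change in bond order. In the calculation, at the transition state, C3-C11 is less advanced than O7-C12. The allyl fragment in between shows a C12-C8 bond order of 1.51 at the transition state and a C8-C11 bond order of 1.43. The oxygen carries -0.33 e on O7 at the reactant end of the path and -0.45 e on O7 at the transition state. As a whole, the two forming and breaking bonds have made 54% of their change in bond order on average. That brings up the position of the saddle point along the path: the blind forecast that the transition state would be central holds: the saddle point is central.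

The energies come next, and they need their convention: barriers are counted from the minimum at the reactant end of the path; unless something else is named they are given in electronic energy, in the gas phase, at PBE0-D3(BJ)/def2-TZVP//B3LYP-D3(BJ)/def2-SVP. Going from the ether to the ring ketone comes with a reaction energy of 10.0 kcal/mol in electronic energy between the minima at the two ends of the path at PBE0-D3(BJ)/def2-TZVP//B3LYP-D3(BJ)/def2-SVP in the gas phase. The height of the climb was evaluated with several functionals on the same geometries. One of them gives a barrier in electronic energy above the minimum at the reactant end of the path at B3LYP-D3(BJ)/6-31G(d)//B3LYP-D3(BJ)/def2-SVP in the gas phase that comes to 31.9 kcal/mol. Another gives a barrier in electronic energy above the minimum at the reactant end of the path at M06-2X/6-31G(d)//B3LYP-D3(BJ)/def2-SVP in the gas phase that comes to 40.8 kcal/mol. The reference value for this text is a barrier in electronic energy above the minimum at the reactant end of the path at PBE0-D3(BJ)/def2-TZVP//B3LYP-D3(BJ)/def2-SVP in the gas phase that comes to 34.9 kcal/mol. Against that number, the blind forecast of 31.0 kcal/mol for the barrier in electronic energy above the minimum at the reactant end of the path at PBE0-D3(BJ)/def2-TZVP//B3LYP-D3(BJ)/def2-SVP in the gas phase came out 3.9 kcal/mol too low.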